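Start with what sits around the reacting atoms. In `Fc1ccc([C:8]#[N+:4][O-:9])cc1` the carbon C8 carries a para-fluorophenyl ring and is joined through N4 to the terminal oxygen O9, which bears the formal negative charge, while N4 bears the positive one. In `C[C:7]1=[CH:3]C1` the double bond C7-C3 lies inside a three-membered ring; C7 carries the methyl group and C3 carries only a hydrogen. The product `C[C@:7]12C[C@H:3]1[O:9][N:4]=[C:8]2c1ccc(F)cc1` shows where the ends go: C8-C7 forms and O9-C3 forms. C8-N4 drops to a double bond and C7-C3 drops to a single bond. The reacting atoms C8, N4, O9, C3 and C7 make a ring of five atoms at the transition state. The small carbon ring of the alkene stays in place in the product, now fused to the new heterocycle.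

How high would the climb be, judged from the drawings alone? The forecaster reasoned that a double bond inside a three-membered ring is high in energy and should react with a dipole faster than an ordinary alkene would. It reasoned that turning this ring into a saturated one would release energy, which should both ease the climb and make the step strongly energy-releasing. The aryl group on C8 was expected to steady the dipole slightly. The forecaster thought that putting C8 onto the methyl-bearing carbon would cost a little. For the reaction energy the forecaster argued that the usual gain of such an addition should be enlarged by opening up the ring double bond, and that the fused bicycle would take part of it back.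

A word on conventions before any energies: what follows is electronic energy at ωB97M-V/def2-TZVP on geometries from B3LYP-D3(BJ)/def2-SVP in the gas phase wherever nothing else is named, with each barrier counted from the separated molecules. For this saddle point the calculation gives a barrier of 11.9 kcal/mol in electronic energy above the separated molecules at ωB97M-V/def2-TZVP//B3LYP-D3(BJ)/def2-SVP in the gas phase. The blind forecast of 6.0 kcal/mol for the barrier in electronic energy above the separated molecules at ωB97M-V/def2-TZVP//B3LYP-D3(BJ)/def2-SVP in the gas phase was 5.9 kcal/mol too low. The overall change comes out as a -72.6 kcal/mol reaction energy in electronic energy between the separate, relaxed molecules of the two sides at ωB97M-V/def2-TZVP//B3LYP-D3(BJ)/def2-SVP in the gas phase. On that side of the ledger, the blind forecast of -68.0 kcal/mol for the reaction energy in electronic energy between the separate, relaxed molecules of the two sides at ωB97M-V/def2-TZVP//B3LYP-D3(BJ)/def2-SVP in the gas phase was 4.6 kcal/mol too high.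

The same saddle point can be priced with other methods: keeping the structures of the saddle point and of the minima on both sides as B3LYP-D3(BJ)/def2-SVP gave them, the barrier in electronic energy above the separated molecules in the gas phase is 7.9 kcal/mol at B3LYP-D3(BJ)/def2-SVP, 8.3 kcal/mol at PBE0-D3(BJ)/def2-SVP, 10.4 kcal/mol at PBE0-D3(BJ)/def2-TZVP, 11.2 kcal/mol at ωB97X-D/def2-SVP and 11.9 kcal/mol at ωB97M-V/def2-TZVP. Against the method that supplied the geometries, going from B3LYP-D3(BJ)/def2-SVP to PBE0-D3(BJ)/def2-SVP//B3LYP-D3(BJ)/def2-SVP, in electronic energy in the gas phase, moves the barrier, counted from the separated molecules, by 0.5 kcal/mol, which counts as about the same. With the bigger basis set, going from B3LYP-D3(BJ)/def2-SVP to PBE0-D3(BJ)/def2-TZVP//B3LYP-D3(BJ)/def2-SVP, in electronic energy in the gas phase, raises the barrier, counted from the separated molecules, by 2.6 kcal/mol. For the third comparison, going from B3LYP-D3(BJ)/def2-SVP to ωB97X-D/def2-SVP//B3LYP-D3(BJ)/def2-SVP, in electronic energy in the gas phase, raises the barrier, counted from the separated molecules, by 3.3 kcal/mol. Then the surroundings: going from the gas phase to a conductor-like polarizable continuum model of toluene at B3LYP-D3(BJ)/def2-SVP, in electronic energy, moves the barrier, counted from the separated molecules, by 0.7 kcal/mol, which counts as about the same. Finally, going from the gas phase to a conductor-like polarizable continuum model of acetonitrile at B3LYP-D3(BJ)/def2-SVP, in electronic energy, raises the barrier, counted from the separated molecules, by 1.3 kcal/mol.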